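Let us put on the board what the forecaster could see: the reactant `N#[C:1][O:5][C:9]1(N)C[CH2:8]1`, the product `N#[C:1][CH2:8]C[C:9](N)=[O:5]`, the list of bonds that change, and the level and medium at which the answer was wanted. What stayed hidden was every number of the calculation.

We read the structures ourselves. In the reactant C9 is a member of a three-membered ring and bears an amino group and O5. O5 is bonded to C1, the carbon of the cyano group. C8 is a ring methylene next to C9. In the product the ring is gone. C8-C9 breaks, C1-O5 breaks, C8-C1 forms, and C9-O5 rises to a double bond, so that an amide stands where the ring carbon was. The four reacting atoms C8, C9, O5 and C1 make a ring of four at the transition state.

Now the reasoning toward the guesses. The forecaster pictured an alkyl shift from C9 over O5 onto C1. It reasoned that a four-centre shift of this kind has no allowed version in one act and should therefore cost a good deal despite the energy released. The forecaster thought that opening the small ring and trading the cyanate for a nitrile and an amide would put the product well below the reactant, so that the transition state should not be late. It argued that the four-centre geometry would force the breaking bonds to stretch before the new one could form, so it guessed a central transition state. The forecaster expected the amino group to feed electron density toward C9 as C8-C9 lengthens, and it expected that bond to be the more stretched of the two breaking ones. C1-O5 was expected to be clearly elongated as well.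

We turn to the picture at the saddle point. The calculation gives lengths of 2.07 Å for C8-C9 and 1.38 Å for C1-O5 and 2.20 Å for C8-C1 at the transition state. A word on terms: by bond order is meant the Wiberg bond order in the IAO basis, by charge the IAO charge, at B3LYP-D3(BJ)/def2-SVP on the data set's geometries. On how far each has changed: C8-C9 stands at 68% of its change in bond order at the transition state, and C1-O5 stands at 21% of its change in bond order. For the new bond, C8-C1 stands at 30% of its change in bond order. For the set of them, on average the three forming and breaking bonds stand at 40% of their change in bond order. At the oxygen the calculation gives a C9-O5 bond order of 1.05. The charges it finds there are -0.47 e on C8 and 0.41 e on C9.

Next we need energies, and a convention for them: barriers are counted from the reactant as the data set optimised it on its own; unless something else is named they are given in electronic energy, in the gas phase, at B3LYP-D3/TZVP. Bond orders and charges are ours, at B3LYP-D3(BJ)/def2-SVP on the geometries of the RGD1 data set; the energies are that set's own, at B3LYP-D3/TZVP; the set assigned the saddle point to this reaction with a trained classifier, and it reports no path followed from it at a DFT level. The data set lists this step in the opposite direction: the side told here as the reactant is the one that it lists as the product, and the barrier told here is counted from the data set's own energies of the saddle point and of that side.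

For the climb the calculation gives a barrier of 57.1 kcal/mol in electronic energy at B3LYP-D3/TZVP in the gas phase (above the reactant as the data set optimised it on its own). Between the two sides it gives a reaction energy of -52.4 kcal/mol in electronic energy at B3LYP-D3/TZVP in the gas phase (between the molecules of the two sides, each as the data set optimised it on its own). For the way back we write down a 109.5 kcal/mol reverse barrier in electronic energy at B3LYP-D3/TZVP in the gas phase (above the product as the data set optimised it on its own).

Now we go down the board item by item. On the ring bond: the blind forecast of 2.10 Å for C8-C9 at the transition state was 0.03 Å too long, which counts as a hit. On the bond from oxygen to the cyano carbon: the forecast of 1.80 Å for C1-O5 was 0.42 Å too long. On the position of the saddle point: the blind forecast that the transition state would be central does not hold: the saddle point is early. On the height: the blind forecast of 44.0 kcal/mol for the barrier in electronic energy at B3LYP-D3/TZVP in the gas phase (above the reactant as the data set optimised it on its own) was 13.1 kcal/mol too low.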